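In the step `[H]/N=[C:5]1\[C:1](=O)[NH:8][CH:6]1O>>[H]/[N:8]=[CH:6]/O.N=[C:5]=[C:1]=O`, the bonds that have to be broken are C6-C5 and N8-C1. Its class: steps of two public data sets, computed anew, in which bonds between the same elements form, break and change their order in the same pattern. The reactant is a four-membered ring, closed by the links from C1 to C5, C5 to C6, C6 to N8 and N8 to C1. C1 is a carbonyl carbon, and together with N8, which bears one hydrogen, it makes up a cyclic amide. C5, the ring neighbour of the carbonyl carbon, carries an exocyclic imine nitrogen with its own hydrogen. C6 is the one saturated ring carbon: it bears a hydroxyl group and one hydrogen, and it stands between C5 and N8. The molecule is neutral, and no atom carries a formal charge. The two bonds that break share no atom: C6-C5 joins the hydroxyl-bearing carbon to the imine carbon, and N8-C1 is the amide bond. Breaking both opens the ring and divides the reactant into two molecules, one holding C6 and N8, the other holding C1 and C5. No hydrogen changes its place. C6-N8 rises to a double bond, which gives `[H]/[N:8]=[CH:6]/O`, with the hydroxyl group and a hydrogen on C6 and a hydrogen on N8. C1-C5 rises to a double bond, which gives `N=[C:5]=[C:1]=O`, a cumulated chain in which C5 bears the imine nitrogen and C1 bears the carbonyl oxygen. At the saddle point the reacting atoms C1, C5, C6 and N8 form a ring of four atoms. Geometries from B3LYP-D3(BJ)/def2-SVP; on them electronic energies in the gas phase, barriers from the minimum at the reactant end of the path. From B3LYP/def2-SVP to B3LYP-D3(BJ)/def2-SVP this step's barrier goes from 64.3 kcal/mol to 63.9 kcal/mol: by -0.4 kcal/mol. For that change the class's median is -0.5 kcal/mol over 85 steps computed alike; eight of ten lie between -0.8 kcal/mol and +0.1 kcal/mol; this step lies inside that span. Between B3LYP/def2-SVP and B3LYP-D3(BJ)/def2-SVP the class's median move is small, -0.5 kcal/mol: on a next step of this class computed alike it is the allowance that counts: 0.6 kcal/mol around the barrier at B3LYP/def2-SVP with the median added, as in eight of ten or more of these steps. For this step too the sum came within the allowance: 63.8 kcal/mol, 0.1 kcal/mol from its barrier at B3LYP-D3(BJ)/def2-SVP; taken as it is, the barrier at B3LYP/def2-SVP misses that at B3LYP-D3(BJ)/def2-SVP by 0.4 kcal/mol; this step is one of the 85 steps counted.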